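Student: In `[H]/[N:6]=[CH:5]/CN[CH:8](C)[NH2:1]>>[H]/[N:1]=[C:8](\C)NC[CH2:5][NH2:6]`, which of the two hydrogens moves across first, and how high is the climb?

Start with what the drawing shows. The reactant `[H]/[N:6]=[CH:5]/CN[CH:8](C)[NH2:1]` has an imine at one end, made of N6 and C5. C5 is joined to a methylene group, the methylene to a secondary nitrogen, and that nitrogen to C8. C8 carries four different things: the secondary nitrogen, a methyl group, the hydrogen H8 and the amino nitrogen N1, which in turn bears H1. In the product `[H]/[N:1]=[C:8](\C)NC[CH2:5][NH2:6]` both hydrogens have changed sides. C8-H8 breaks and C5-H8 forms, so H8 travels from carbon to carbon. N1-H1 breaks and N6-H1 forms, so H1 travels from nitrogen to nitrogen. C8-N1 rises to a double bond and C5-N6 drops to a single bond. The reacting atoms C8, H8, C5, N6, H1 and N1 make up a ring of six atoms at the transition state.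

What would one say from the structures alone? A forecaster who saw only the drawings expected the two transfers to run out of step. The forecaster reasoned that passing a hydrogen between two nitrogens should be cheap, so H1 should move toward N6 while H8 still waits on C8. It reasoned that the carbon-to-carbon transfer would carry the bulk of the electronic reorganisation and would come second, so that the path would show two recognisable stages over a single saddle point. The forecaster thought that two hydrogens would both have to be partly transferred at the top, and it guessed a central transition state. The forecaster judged that a shift of hydrogen between two carbons should be costly even with the push it expected from the methyl group and the neighbouring nitrogen on C8, and it guessed the barrier accordingly.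

Now walk along the computed path. Two conventions come before the numbers: bond orders are Wiberg bond orders in the IAO basis, and what follows is electronic energy at B3LYP-D3(BJ)/def2-SVP in the gas phase wherever nothing else is named, with each barrier counted from the minimum at the reactant end of the path.

Look at the four bonds to hydrogen near the start of the stretch: at 3% of the stretch of the path in which the bonds change the electronic energy at B3LYP-D3(BJ)/def2-SVP in the gas phase is 15.2 kcal/mol above the minimum at the reactant end of the path, with C5-H8 at 1.97 Å (bond order 0.05), N6-H1 at 1.87 Å (0.08), C8-H8 at 1.13 Å (0.86), N1-H1 at 1.03 Å (0.85).

The next thing to look for is the top of the path. The calculation finds a 39.6 kcal/mol barrier in electronic energy above the minimum at the reactant end of the path at B3LYP-D3(BJ)/def2-SVP in the gas phase. A single-point energy on the same geometries yields a 46.5 kcal/mol barrier in electronic energy above the minimum at the reactant end of the path at ωB97M-V/def2-TZVP//B3LYP-D3(BJ)/def2-SVP in the gas phase. On the height: the blind forecast of 35.0 kcal/mol for the barrier in electronic energy above the minimum at the reactant end of the path at B3LYP-D3(BJ)/def2-SVP in the gas phase lies 4.6 kcal/mol under the calculated value.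

Where does this top lie? The transition state lies at 52% of the stretch of the path in which the bonds change. The blind forecast that the transition state would be central holds: judged by how far the bond changes have come, the transition state is central.

What do the two hydrogens look like there? For the pair on carbon, at the transition state, C8-H8 and C5-H8 are about equally far along. Set against the nitrogen side, C5-H8 is further along than N6-H1 at the transition state.

Beyond the top, keep your eye on H1 between its two nitrogens: at 76% of the stretch of the path in which the bonds change the electronic energy at B3LYP-D3(BJ)/def2-SVP in the gas phase is 29.1 kcal/mol above the minimum at the reactant end of the path, with C5-H8 at 1.15 Å (bond order 0.83), N6-H1 at 1.34 Å (0.52), C8-H8 at 1.87 Å (0.08), N1-H1 at 1.32 Å (0.40).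

The midpoints of the individual changes locate each transfer: C5-H8 is half changed at 47% of the stretch of the path in which the bonds change, and N6-H1 is half changed at 73% of that stretch. As for your question of sequence, the blind forecast that N6-H1 would change before C5-H8 along the path does not hold: along the path C5-H8 changes before N6-H1.

That leaves the shape of the path as a whole: the forecast that the path would run in two stages does not hold: along the path the bonds change in one stage.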